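Start at the reactant end, with every bond as drawn. What has to be known here is simply what is joined to what. The reactant is `C[C:6]1=[N:7]N[C:3](O)=[N:2]C1`, a ring of six atoms. C6 carries a methyl group and is drawn with a double bond to N7. C3 carries a hydroxyl group and is drawn with a double bond to N2. N7 and C3 are linked through a nitrogen that bears a hydrogen, and N2 and C6 are linked through a methylene group. The product is `C[C:6]12C[N:2]1[C:3]1(O)N[N:7]12`.

Which bonds must change to get from one drawing to the other? Two bonds reach across the ring: C3-N7 forms and C6-N2 forms. Each of the two double bonds pays for this: C3-N2 drops to a single bond, and C6-N7 drops to a single bond. The four reacting atoms, C3, N2, C6 and N7, make up a ring of four atoms at the transition state. In the product each new bond closes a ring of three atoms, one through the methylene group and one through the nitrogen with the hydrogen.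

That leaves the open questions. How high is the top of the path? Where on the path does it lie? How far have the two new bonds come there, and how far near the product end? Does the path pause anywhere between?

A sceptic asks what the numbers mean and where they are counted from. On the energies, what follows is electronic energy at B3LYP-D3(BJ)/def2-SVP in the gas phase wherever nothing else is named, with each barrier counted from the minimum at the reactant end of the path. On the bonds, the bond orders are of Wiberg's kind, in the IAO basis.

Is there a resting place along the way? The calculation finds that the path has a single stage. Where is the top? According to the calculation, the transition state lies at 46% of the stretch of the path in which the bonds change, and judged by how far the bond changes have come, the transition state is central.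

Now look at the two contacts across the ring close to that top, C3 against N7 and C6 against N2. The calculation gives that at 49% of the stretch of the path in which the bonds change the electronic energy at B3LYP-D3(BJ)/def2-SVP in the gas phase is 103.1 kcal/mol above the minimum at the reactant end of the path, with C3-N7 at 1.78 Å (bond order 0.43), C6-N2 at 1.71 Å (0.59).

How high is the climb as a whole? The path's own level gives a barrier of 103.1 kcal/mol in electronic energy above the minimum at the reactant end of the path at B3LYP-D3(BJ)/def2-SVP in the gas phase. Does a second level on the same geometries give another figure? It gives a barrier of 94.2 kcal/mol in electronic energy above the minimum at the reactant end of the path at ωB97M-V/def2-TZVP//B3LYP-D3(BJ)/def2-SVP in the gas phase.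

When does each new bond pass the midpoint of its own change? The calculation finds that C6-N2 reaches half of its change at 40% of the stretch of the path in which the bonds change, and that C3-N7 reaches half of its change at 51% of that stretch.

What remains to be looked at is the product side: the same two distances, their bond orders, and the energy that stands there. In the calculation, at 94% of the stretch of the path in which the bonds change the electronic energy at B3LYP-D3(BJ)/def2-SVP in the gas phase is 89.6 kcal/mol above the minimum at the reactant end of the path, with C3-N7 at 1.54 Å (bond order 0.82), C6-N2 at 1.55 Å (0.85).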